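We begin with the frontier orbitals of the two molecules on the board: partner A is `CC[C:1]#[N+:9][N-:6]C`, which bears C1, N6 and N9, and partner B is `CN(C)[C:7]#[N:8]`, which bears C7 and N8. Partner A brings the HOMO of partner A at -5.7 eV at B3LYP-D3(BJ)/def2-SVP and the LUMO of partner A at -0.2 eV at B3LYP-D3(BJ)/def2-SVP. Partner B brings the HOMO of partner B at -6.6 eV at B3LYP-D3(BJ)/def2-SVP and the LUMO of partner B at 1.0 eV at B3LYP-D3(BJ)/def2-SVP. Which pairing of an occupied and an empty orbital lies closer? The gap from the HOMO of partner B to the LUMO of partner A at B3LYP-D3(BJ)/def2-SVP, 6.4 eV, is smaller than the gap from the HOMO of partner A to the LUMO of partner B at B3LYP-D3(BJ)/def2-SVP, 6.7 eV.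

Now let us write out the whole step: `CC[C:1]#[N+:9][N-:6]C.CN(C)[C:7]#[N:8]>>CC[c:1]1[n:9][n:6](C)[c:7](N(C)C)[n:8]1`. The step drawn here, read from left to right, is a 1,3-dipolar cycloaddition of a nitrile imine to a nitrile.

We read the drawing atom by atom. C1 carries the ethyl group, N6 carries a methyl group, and N9 stands between them. In partner B, C7 carries the dimethylamino group and is joined to N8. Two bonds form, C1-N8 and N6-C7. The product is a five-membered ring.

What do the new bonds look like at the saddle point? The optimised structure has lengths of 1.97 Å for C1-N8 and 2.53 Å for N6-C7 at the transition state. Before we go on to bond changes, a word on terms: by bond order is meant the Wiberg bond order in the IAO basis, at B3LYP-D3(BJ)/def2-SVP. How far has each new bond come? The saddle point carries a C1-N8 bond order of 0.36 at the transition state and an N6-C7 bond order of 0.13. The two forming bonds have made 19% of their change in bond order on average, and the saddle point is early. And the two multiple bonds of the reactants? The same structure has a C1-N9 bond order of 1.98 at the transition state and an N8-C7 bond order of 2.51. In what sequence do the new bonds change along the path? Along the path C1-N8 changes before N6-C7, and the path has a single stage.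

How high is the climb to this point? From here on, energies are given in electronic energy at PBE0-D3(BJ)/def2-TZVP//B3LYP-D3(BJ)/def2-SVP in the gas phase, unless something else is named, and a barrier is counted from the separated molecules. The calculation gives a barrier in electronic energy above the separated molecules at PBE0-D3(BJ)/def2-TZVP//B3LYP-D3(BJ)/def2-SVP in the gas phase that comes to 4.6 kcal/mol. What does it cost to bend each partner into shape? The electronic distortion energy of partner A at B3LYP-D3(BJ)/def2-SVP in the gas phase, 18.0 kcal/mol, is larger than that of partner B, 2.4 kcal/mol. What do the bent partners get back from each other? Their contact brings an electronic interaction energy of -18.1 kcal/mol between the two distorted partners at the transition state at B3LYP-D3(BJ)/def2-SVP in the gas phase.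

Where does the step end? The ring closes with a reaction energy of -91.3 kcal/mol in electronic energy between the separate, relaxed molecules of the two sides at PBE0-D3(BJ)/def2-TZVP//B3LYP-D3(BJ)/def2-SVP in the gas phase.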